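Start with the open chain as drawn, every bond still where the structure puts it: `C[C:8](=[O:5])/[C:4](C)=[N:1]/O`. A ketone carbon, C8, carries its oxygen O5 and a methyl group. Next to it sits C4, with a methyl group of its own and a double bond to N1, and N1 bears a hydroxyl group. The product is `C[c:8]1[o:5][n:1](O)[c:4]1C`, a ring of four atoms made of C8, O5, N1 and C4, with the hydroxyl group still on N1 and both methyl groups still in place.

Reading one drawing against the other, a single new bond is needed. O5 and N1 are the two ends of the four-atom chain. N1-O5 forms, and that link closes the ring. Inside the chain the other three bonds are redrawn as well, and the transition state has the same four atoms arranged as a ring.

For somebody who wants to make things, the questions are practical ones. How high is the climb? Where on the way does the top come? How close have N1 and O5 come by then, and how much of a bond is there between them? Does the whole change happen in one go, or is there a resting place on the way?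

Two conventions are needed for the answers. On the bonding side, by bond order is meant the Wiberg bond order in the IAO basis, by charge the IAO charge. On the energy side, energies are given in electronic energy at B3LYP-D3(BJ)/def2-SVP in the gas phase, unless something else is named, and a barrier is counted from the minimum at the reactant end of the path.

On the matter of a resting place, the path runs in one stage.

Now walk along from the open chain toward the ring, and keep an eye on the gap between the ketone oxygen and the oxime nitrogen. The calculation finds that at 51% of the stretch of the path in which the bonds change the electronic energy at B3LYP-D3(BJ)/def2-SVP in the gas phase is 61.8 kcal/mol above the minimum at the reactant end of the path, with N1-O5 at 1.93 Å (bond order 0.48). This is also the mark for the new bond itself, where N1-O5 is half changed at 51% of the stretch of the path in which the bonds change.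

Where is the top from here? According to the calculation, the transition state comes at 65% of that stretch, and judged by how far the bond changes have come, the transition state is late.

The next thing to look at is the ring just beyond the summit, again through the distance between N1 and O5 and the energy that goes with it. There the calculation finds that at 73% of the stretch of the path in which the bonds change the electronic energy at B3LYP-D3(BJ)/def2-SVP in the gas phase is 62.6 kcal/mol above the minimum at the reactant end of the path, with N1-O5 at 1.76 Å (bond order 0.70).

That leaves the height of the climb. For the ring closure the calculation gives a 63.0 kcal/mol barrier in electronic energy above the minimum at the reactant end of the path at B3LYP-D3(BJ)/def2-SVP in the gas phase. A second energy taken on the same geometries gives a 63.9 kcal/mol barrier in electronic energy above the minimum at the reactant end of the path at ωB97M-V/def2-TZVP//B3LYP-D3(BJ)/def2-SVP in the gas phase.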